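What has to be known before anything can be said about this step? The forecaster could see the structures and which bonds change, and it could see no energy and no length from the calculation. The reaction as drawn is `C(O)([C@@H](/C([C@:11](OCC(F)(F)F)([O-:7])[NH2+:4]CCC)=C\CCCCC)C)=O.c1c[c:9](=[O:8])[nH:5]cc1>>C(/C=C(\[C@H](C(=O)O)C)[C@:11]([NH:4]CCC)(OCC(F)(F)F)[OH:7])CCCC.[OH:8][c:9]1cccc[n:5]1`. The step is a proton relay via 2-pyridone that turns a zwitterionic tetrahedral adduct into the neutral form. The reactant has C11 bonded to O7, which bears the negative charge, and to N4, which bears the positive charge and H4. The pyridone has H5 on N5 and O8 on C9. Four bonds to hydrogen are drawn as changing: O7-H5 and H4-O8 form, N4-H4 and N5-H5 break.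

What could be reasoned from that alone? The forecaster judged this reactant to be a poorly stabilised charge-separated species. It reasoned that O7 should be a very strong base and that N4 should be unusually acidic. The forecaster reasoned that neutralising both charges should release a great deal of energy. The forecaster pictured both protons as partly shifted in the reactants, and it concluded that the remaining barrier should be low. The forecaster reasoned that H5 should be the proton further along because the alkoxide should be the strongest driving force. The forecaster expected N5-H5 to be clearly stretched, with H5 roughly shared between N5 and O7. The forecaster reasoned that H4 should be less far along because the pyridone carbonyl should be only a modest base until N5 loses its proton. H4 was expected to sit nearer N4 in the transition structure, with H4-O8 partly formed.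

What stands behind the numbers that answer this? The neural network potential OrbMol v2 supplied both geometries and energies. Barriers count from the starting minimum, in gas-phase electronic energy; at the start of the path the molecules lie together as one complex. How much energy is at stake? The balance of the step comes to a reaction energy of -2.5 kcal/mol, between the path's two minima, where the products remain together as one complex. At this level, and between these minima, the step releases less energy than the forecaster expected. And how high is the step? The calculation gives a 6.2 kcal/mol barrier. The blind forecast of 2.5 kcal/mol for the barrier ended up 3.7 kcal/mol too low. The barrier counts from one arrangement and conformer of the partners, and a lower one may exist.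

The next question concerns the geometry of the saddle point. GFN2-xTB provided the Wiberg bond orders. Where does H5 stand between N5 and O7? The optimised saddle point shows an O7-H5 bond order of 0.50 at the saddle and an N5-H5 bond order of 0.36. In the lengths, the reactant side has N5-H5 at 1.05 Å at the start of the path, and the transition state has an N5-H5 separation of 1.35 Å at the saddle. The forecast of 1.25 Å for N5-H5 came out 0.10 Å too short. On O7 the structures show O7-H5 of length 1.15 Å in the transition structure, against O7-H5 measuring 0.99 Å at the end of the path.

What of the carbon-oxygen bonds? The saddle point has a C11-O7 bond order of 1.12 in the transition state and an O8-C9 bond order of 1.37.

And where does H4 stand? The bond orders at the saddle point are an N4-H4 bond order of 0.66 and an H4-O8 bond order of 0.22. On N4 the reactant side has N4-H4 measuring 1.05 Å at the path's start, and the transition state has N4-H4 at 1.12 Å at the saddle point. N5-H5 at the saddle, 1.35 Å, is longer than N4-H4, 1.12 Å. On O8 the product has H4-O8 measuring 1.00 Å at the end of the path, and the saddle point has H4-O8 measuring 1.45 Å at the saddle point. The forecast of 1.45 Å for H4-O8 came out right to the printed digit. The potential aims to copy ωB97M-V with def2-TZVPD. A fit to DFT on similar steps lowered the energy of the saddle point by three tenths of a kcal/mol. Zero-point energy is left out of the electronic energies, while a hydrogen moves in this step.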